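I read the step as drawn: `COB(OC)[C@H]1C[C@H:1]2[CH:3]=[N:6][C@@H:9]1[N:8]=[N:2]2>>COB(OC)[C@H]1C[CH:1]=[CH:3][N:6]=[CH:9]1.[N:2]#[N:8]`. The boron group, with its two methoxy groups, sits on the ring carbon next to C9. A methylene joins that carbon to C1. C1 carries N2 and C9 carries N8, and these two nitrogens make up the azo bridge. C3 sits on C1, N6 sits on C9, and a double bond joins C3 and N6. Two bonds break: C1-N2 and N8-C9. N2-N8 leaves as the triple bond of dinitrogen. C1-C3 rises to a double bond. C9-N6 rises to a double bond. N6-C3 drops to a single bond.

The step drawn here, read from left to right, is a retro-Diels-Alder loss of dinitrogen from the bridged adduct of an azine and an alkene or allene.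

I set down the expectation from the structures. The forecaster reasoned that the cleavage should be easy and that it should release energy. It argued that the strong triple bond of dinitrogen and the gain of conjugation should outweigh two ordinary single bonds. It expected the boron group to have only a slight effect.

Now I need a height for the climb. Unless something else is named, barriers are counted from the reactant at its lowest located minimum and given in electronic energy, in the gas phase, at ωB97M-V/def2-TZVP//B3LYP-D3(BJ)/def2-SVP. The calculation puts the step at an 11.8 kcal/mol barrier at ωB97M-V/def2-TZVP//B3LYP-D3(BJ)/def2-SVP in the gas phase, in electronic energy, above the reactant at its lowest located minimum. As for that height, the blind forecast of 22.0 kcal/mol for the barrier in electronic energy above the reactant at its lowest located minimum at ωB97M-V/def2-TZVP//B3LYP-D3(BJ)/def2-SVP in the gas phase proved 10.2 kcal/mol too high.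

Next I hold the structures fixed and change only the level. Keeping the structures of the saddle point and of the minima on both sides as B3LYP-D3(BJ)/def2-SVP gave them, the barrier in electronic energy above the reactant at its lowest located minimum in the gas phase is 8.2 kcal/mol at B3LYP-D3(BJ)/def2-SVP, 11.2 kcal/mol at M06-2X/6-31G(d), 13.2 kcal/mol at ωB97X-D/def2-SVP, 12.0 kcal/mol at ωB97X-D/def2-TZVP and 11.8 kcal/mol at ωB97M-V/def2-TZVP. I take the geometry's own level as my reference and go through the shifts one at a time. With B3LYP-D3(BJ)/def2-SVP as the reference, M06-2X/6-31G(d)//B3LYP-D3(BJ)/def2-SVP gives a barrier, counted from the reactant at its lowest located minimum, that is 3.0 kcal/mol higher, in electronic energy in the gas phase. Then, with B3LYP-D3(BJ)/def2-SVP as the reference, ωB97X-D/def2-SVP//B3LYP-D3(BJ)/def2-SVP gives a barrier, counted from the reactant at its lowest located minimum, that is 5.0 kcal/mol higher, in electronic energy in the gas phase. And with B3LYP-D3(BJ)/def2-SVP as the reference, ωB97X-D/def2-TZVP//B3LYP-D3(BJ)/def2-SVP gives a barrier, counted from the reactant at its lowest located minimum, that is 3.8 kcal/mol higher, in electronic energy in the gas phase.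

Now I follow the step to its end. The path ends at a reaction energy of -34.0 kcal/mol at ωB97M-V/def2-TZVP//B3LYP-D3(BJ)/def2-SVP in the gas phase, in electronic energy, between the minima at the two ends of the path. The geometry's own level gives a reaction energy of -31.6 kcal/mol at B3LYP-D3(BJ)/def2-SVP in the gas phase, in electronic energy, between the minima at the two ends of the path. The separated products give a reaction energy of -32.4 kcal/mol at ωB97M-V/def2-TZVP//B3LYP-D3(BJ)/def2-SVP in the gas phase, in electronic energy, between the separate, relaxed molecules of the two sides. The blind forecast of -48.0 kcal/mol for the reaction energy in electronic energy between the separate, relaxed molecules of the two sides at ωB97M-V/def2-TZVP//B3LYP-D3(BJ)/def2-SVP in the gas phase proved 15.6 kcal/mol too low.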